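`C[O:1][C:6][CH2:4]c1ccco1`

How far is the barrier of a step like this one corrected, and what margin should I keep on a further reaction of its kind?

Let us begin with what is drawn. On the left, a methoxy group sits on C6 through O1, and a furan ring, joined by the carbon next to its ring oxygen, sits on the neighbouring C4: `C[O:1][C:6][CH2:4]c1ccco1>>C[O:1]/[CH:6]=[CH:4]/c1ccco1`. The step drawn here, read from left to right, is a 1,2-shift of hydrogen in a singlet carbene.

Now take the reactant atom by atom. C6 is the carbene carbon: it has two neighbours, O1 and C4, and carries no hydrogen. O1 links C6 to a methyl group. C4 has four neighbours: C6, the furan ring, the named hydrogen H4 and one further hydrogen, which carries no label. The furan ring is a five-membered ring of four carbons and one oxygen, drawn with two double bonds; its atoms carry no labels, and none of its bonds stands among those that change. Both molecules are neutral as drawn, and both hold the same atoms.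

Between the two structures, H4-C4 breaks and H4-C6 forms. C4-C6 rises to a double bond, the new bond of the product. C6 now bears O1, the former H4 and the double bond to C4, and C4 bears the furan ring and one hydrogen. O1-C6 is drawn as a single bond on both sides, and the methyl group is on O1 in both structures.

In this class one molecule passes through the saddle point; level, geometries and harmonic frequencies: B3LYP-D3(BJ)/def2-SVP, gas phase; both barriers count from the reactant at its lowest located minimum. Zero-point energy is what a molecule's vibrations keep at absolute zero; a barrier takes in its change from starting point to saddle point. 18.7 kcal/mol in electronic energy, 16.8 kcal/mol with zero-point energy: a correction of -1.9 kcal/mol. Over 117 counted reactions of the class: a median of -2.0 kcal/mol, -2.6 kcal/mol to -1.6 kcal/mol for four in five. Among these reactions a correction of -2.0 kcal/mol brought the electronic barrier to the one with zero-point energy, within a margin of 0.6 kcal/mol, in at least four cases in five. Here: 16.7 kcal/mol with the median correction, 16.8 kcal/mol by the calculation: 0.1 kcal/mol apart, inside the margin.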